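Groups at the reacting atoms, read straight off the drawn reaction `[H]/[N:1]=[C:7](\C)O.C/[N:9]=[CH:8]/N>>C[N:9]1[CH:8](N)[NH:1][C:7]1(C)O`. C7 carries a methyl group and a hydroxyl group and is double-bonded to N1, which carries one hydrogen. This molecule, `[H]/[N:1]=[C:7](\C)O`, is acetimidic acid, an imidic acid. In its partner `C/[N:9]=[CH:8]/N`, C8 carries one hydrogen and an amino group and is double-bonded to N9, which carries a methyl group. That partner is a formamidine with a methyl group on one nitrogen. Neither molecule has a ring, and neither has a formal charge. Each brings one carbon-nitrogen double bond to the step.

The steps of its class are taken from two public data sets and computed anew: those in which the same pattern of bonds between the same elements forms, breaks and changes in order.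

Two bonds form, and both join one molecule to the other. C8-N1 forms, linking the amidine carbon to the nitrogen of the acid. N9-C7 forms, linking the nitrogen with the methyl group to the carbon with the hydroxyl group. Each nitrogen thus ends up on the carbon of the other molecule. C8-N9 drops to a single bond, and C7-N1 drops to a single bond. At the saddle point the reacting atoms form a ring of four atoms, running N1, C8, N9, C7 and back to N1.

The product `C[N:9]1[CH:8](N)[NH:1][C:7]1(C)O` has a new four-membered ring with two carbons and two nitrogens, all joined by single bonds. C7 now bears its methyl and hydroxyl groups beside two ring nitrogens, and C8 bears its amino group and hydrogen beside the same two nitrogens. N1 now bears its hydrogen and N9 its methyl group, each between two ring carbons.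

Both barriers are electronic energies in the gas phase, counted from the separated molecules, on geometries from B3LYP-D3(BJ)/def2-SVP. Between B3LYP/def2-SVP and B3LYP-D3(BJ)/def2-SVP this step's barrier moves by -6.7 kcal/mol: from 55.7 kcal/mol to 49.0 kcal/mol. That move has a median of -6.5 kcal/mol in its class (31 steps computed alike) and runs from -6.9 kcal/mol to -5.5 kcal/mol in eight of ten: this step lies inside that span. In eight of ten or more of these steps the class's median, added to the barrier at B3LYP/def2-SVP, gave the barrier at B3LYP-D3(BJ)/def2-SVP to within 1.0 kcal/mol: on a next step of the class computed alike allow for that much. For this step too the sum came within the allowance: 49.2 kcal/mol, 0.2 kcal/mol from its barrier at B3LYP-D3(BJ)/def2-SVP; without the median added the miss is 6.7 kcal/mol; this step is one of the 31 steps counted.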